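`C[C:3](=[O:2])[C@@H:6](c1ccncc1)[SiH3:8]`

Let us begin with the one thing that changes: the group on C6 is 4-pyridyl in one member and difluoromethyl in the other. We draw both on the board, `C[C:3](=[O:2])[C@@H:6](c1ccncc1)[SiH3:8]>>C/[C:3]([O:2][SiH3:8])=[CH:6]\c1ccncc1` for the 4-pyridyl member and `C[C:3](=[O:2])[C@H:6](C(F)F)[SiH3:8]>>C/[C:3]([O:2][SiH3:8])=[CH:6]\C(F)F` for the difluoromethyl member. The 4-pyridyl group is a six-membered ring with one nitrogen, attached through the ring carbon opposite that nitrogen. The difluoromethyl group is a single carbon with one hydrogen and two fluorines. Everything else in the two drawings is identical: C3 carries a methyl group and the oxygen O2, and C6 carries a hydrogen and the silyl group with Si8.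

Now we read the drawn change. Si8 moves from C6 to O2: Si8-C6 breaks and Si8-O2 forms. C6-C3 rises to a double bond, and C3-O2 drops to a single bond. The varied group sits directly on C6, one of the two atoms of the breaking bond.

So we have four questions on the board. What does this change do to the barrier? What do the two silicon bonds look like at each transition state? What charge does C6 carry there? And where does each step end?

We agree on one convention for the energies: energies are given in electronic energy at ωB97M-V/def2-TZVP//B3LYP-D3(BJ)/def2-SVP in the gas phase, unless something else is named, and a barrier is counted from the reactant at its lowest located minimum. On the barrier itself, going from the 4-pyridyl member to the difluoromethyl member raises the barrier in electronic energy above the reactant at its lowest located minimum at ωB97M-V/def2-TZVP//B3LYP-D3(BJ)/def2-SVP in the gas phase by 2.8 kcal/mol, from 23.7 kcal/mol to 26.5 kcal/mol.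

Next we turn to the saddle points, and we fix our terms for bonds and atoms: the charges are IAO charges and the bond orders are of Wiberg's kind, in the IAO basis, at B3LYP-D3(BJ)/def2-SVP. Where do the saddle points stand on the path? The transition state is central in both members. We take the bond at the substituted carbon, Si8-C6, then put Si8-O2 beside it, and Si8-C6 and Si8-O2 are about equally far along at the transition state of the 4-pyridyl member. Laying the two members side by side, the two members are about the same in the mean share of their change in bond order that the two forming and breaking bonds have made, the charge on Si8, the charge on O2 and the synchronicity, all at the transition state.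

Our attention goes back to the carbon that bears the varied group, where the charge on C6 at the transition state of the 4-pyridyl member, -0.37 e, is more positive than that at the transition state of the difluoromethyl member, -0.43 e.

The step ends at `C/[C:3](=[CH:6]\c1ccncc1)[O:2][SiH3:8]` and at `C/[C:3](=[CH:6]\C(F)F)[O:2][SiH3:8]`, with Si8 on O2 and a drawn double bond between C6 and C3. For these two ends, the reaction energy in electronic energy between the separate, relaxed molecules of the two sides at ωB97M-V/def2-TZVP//B3LYP-D3(BJ)/def2-SVP in the gas phase for the 4-pyridyl member, -9.7 kcal/mol, is lower than that for the difluoromethyl member, -7.0 kcal/mol.

The last item on the board is the barrier once more, and the barrier in electronic energy above the reactant at its lowest located minimum at B3LYP-D3(BJ)/def2-SVP in the gas phase for the 4-pyridyl member, 26.4 kcal/mol, is lower than that for the difluoromethyl member, 29.4 kcal/mol.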